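I start from the drawing: `FC(F)(F)c1ccc([C:8]#[CH:1])cc1.C[S:2][OH:9]>>C[S@@:2]([C:8](c1ccc(C(F)(F)F)cc1)=[CH2:1])=[O:9]`. C8 is the inner alkyne carbon, and it carries the aryl ring, which holds a trifluoromethyl group at the para position. C1 is the terminal alkyne carbon, with its one hydrogen. In the other partner, S2 bears a methyl group and O9, and O9 bears H9. Now I read off the changes. C8-S2 forms. C1-H9 forms. O9-H9 breaks. That makes two bonds formed and one broken. H9 ends on C1, S2 ends on C8, and S2 keeps its methyl group and O9.

As drawn, from left to right, this step is a syn addition of a sulfenic acid to an alkyne over five centres, giving the vinyl sulfoxide.

Three questions are open for me. How high is the barrier? Where does the count start? How does the number move when the method changes on fixed geometries?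

I need a convention before any energy. The setting, unless another is named: electronic energy, ωB97M-V/def2-TZVP//B3LYP-D3(BJ)/def2-SVP, the gas phase, with a barrier measured from the separated molecules. On that footing, the saddle point shows a barrier that comes to 12.4 kcal/mol above the separated molecules, in electronic energy at ωB97M-V/def2-TZVP//B3LYP-D3(BJ)/def2-SVP in the gas phase.

Next comes the starting point. The two partners can meet and form a complex, and that complex is a starting point of its own. From there, the same saddle point shows a barrier that comes to 19.1 kcal/mol above the complex of the two partners, in electronic energy at ωB97M-V/def2-TZVP//B3LYP-D3(BJ)/def2-SVP in the gas phase. How far apart do the two starting points lie at the level of the geometries? Counted from the complex of the two partners the barrier in electronic energy at B3LYP-D3(BJ)/def2-SVP in the gas phase is 9.1 kcal/mol higher than counted from the separated molecules. The depth of the complex is no sharp number here: in a double-zeta basis close partners borrow each other's basis functions, and that lowers both the complex and the transition state by a few kcal/mol against the separated molecules.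

I move on to the method now. I keep the structures and change the energy calculation alone. One set of structures, the saddle point and the minima on both sides as optimised at B3LYP-D3(BJ)/def2-SVP, gives a barrier in electronic energy above the separated molecules in the gas phase of 6.2 kcal/mol at B3LYP-D3(BJ)/def2-SVP, 12.5 kcal/mol at M06-2X/6-31G(d), 11.6 kcal/mol at ωB97X-D/def2-SVP and 12.4 kcal/mol at ωB97M-V/def2-TZVP.

I take each shift against the level of the geometries in turn. The first one belongs to the Minnesota functional: from B3LYP-D3(BJ)/def2-SVP to M06-2X/6-31G(d)//B3LYP-D3(BJ)/def2-SVP the barrier, counted from the separated molecules, rises by 6.3 kcal/mol; both barriers are in electronic energy in the gas phase. The second one stays in the same small basis: from B3LYP-D3(BJ)/def2-SVP to ωB97X-D/def2-SVP//B3LYP-D3(BJ)/def2-SVP the barrier, counted from the separated molecules, rises by 5.4 kcal/mol; both barriers are in electronic energy in the gas phase.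

That settles the barrier questions, and I turn to where the step leads. The path ends at the vinyl sulfoxide `C=C(c1ccc(C(F)(F)F)cc1)[S@](C)=O`.

The step shows a reaction energy of -17.6 kcal/mol between the minima at the two ends of the path, in electronic energy at B3LYP-D3(BJ)/def2-SVP in the gas phase.

The step also shows a reaction energy of -24.5 kcal/mol between the minima at the two ends of the path, in electronic energy at ωB97M-V/def2-TZVP//B3LYP-D3(BJ)/def2-SVP in the gas phase.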